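Take the reaction as drawn, `COC(=O)[CH:2]=[N+:6]=[N-:8].CC[CH:3]=[S:7]>>CC[C@H:3]1[N:8]=[N:6][C@H:2](C(=O)OC)[S:7]1`, and start with the groups on and next to the reacting atoms. As drawn, from left to right, this step is a 1,3-dipolar cycloaddition of a diazo compound to a thiocarbonyl group.

What sits on C2? You find one hydrogen, the ester group, joined through its carbonyl carbon, and N6. The ester's methyl group stands at the far side of that group, on an oxygen, and no other substituent is attached to C2. N6 carries a formal positive charge. Its neighbour N8, the terminal atom of the diazo group, carries a formal negative charge and has N6 as its one bonded partner.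

And on the other molecule, `CC[CH:3]=[S:7]`? Its thiocarbonyl carbon C3 bears one hydrogen and an ethyl group, and S7 is bonded to C3 alone.

Which bonds must change? Two bonds form, and each joins one molecule to the other. The diazo carbon takes the sulfur, so C2-S7 is a new bond. The terminal nitrogen takes the thiocarbonyl carbon, so N8-C3 is a new bond. C2-N6 drops to a single bond, and S7-C3 drops to a single bond. N6-N8 is drawn double on both sides of the arrow. No atom leaves: everything in the two molecules reappears in the one product.

What is new in `CC[C@H:3]1[N:8]=[N:6][C@H:2](C(=O)OC)[S:7]1`? A ring of five atoms closes, holding one sulfur and two nitrogens, and the formal charges are gone. C2 now bears the ester group, a hydrogen, N6 and S7, and C3 bears the ethyl group, a hydrogen, N8 and S7. Each of these two carbons is drawn with a defined configuration.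

Barriers from the separated molecules, in electronic energy, in the gas phase, on geometries optimised at B3LYP-D3(BJ)/def2-SVP. This step's barrier is 4.9 kcal/mol at B3LYP-D3(BJ)/def2-SVP and 8.6 kcal/mol at ωB97M-V/def2-TZVP: it moves by +3.7 kcal/mol. For that change the class's median is +4.0 kcal/mol over 30 steps computed alike; eight of ten lie between +3.2 kcal/mol and +4.8 kcal/mol; this step lies inside that span. The barrier at B3LYP-D3(BJ)/def2-SVP with the class's median added came within 0.8 kcal/mol of the barrier at ωB97M-V/def2-TZVP in eight of ten or more of these steps: allow for as much on a next step of the class. For this step too the sum came within the allowance: 8.9 kcal/mol, 0.3 kcal/mol from its barrier at ωB97M-V/def2-TZVP; without the median added the miss is 3.7 kcal/mol; this step is one of the 30 steps counted.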